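You start from the drawing, with the groups around the reacting atoms in this reaction: `CO[C:11]1=[C:2](C)[C@@H:6]2[C:7](C)=[CH:4][C@H:3]1[C:5](=O)[O:10]2>>CO[c:11]1[cH:3][cH:4][c:7](C)[cH:6][c:2]1C.O=[C:5]=[O:10]`. As drawn, from left to right, this step is a retro-Diels-Alder loss of carbon dioxide from the bicyclic adduct of a 2-pyrone and an alkyne. What is drawn in `CO[C:11]1=[C:2](C)[C@H:6]2[O:10][C:5](=O)[C@@H:3]1[CH:4]=[C:7]2C`? It is a six-membered carbon ring, C11, C2, C6, C7, C4 and C3, spanned by an ester bridge: C5 carries the carbonyl oxygen and is bonded to C3, and O10 links C5 to C6. C3 and C6 are the bridgeheads, each with one hydrogen. What stands next to them? C3 is bonded to C11, which carries the methoxy group, and to C4, a ring carbon with one hydrogen. C6 is bonded to C2 and to C7, and each of those carries a methyl group. The ring holds two double bonds, C11-C2 and C4-C7. Which bonds break? C3-C5 breaks and C6-O10 breaks, and the bridge becomes carbon dioxide, `O=[C:5]=[O:10]`, in which O10-C5 rises to a double bond. What is new in `CO[c:11]1[cH:3][cH:4][c:7](C)[cH:6][c:2]1C`? The six ring carbons now form a benzene ring, and C3 and C6 each bear one hydrogen and two ring neighbours. In this class one molecule passes through the saddle point; its barriers here are measured from the reactant at its lowest located minimum, at B3LYP-D3(BJ)/def2-SVP, gas phase, on that level's own geometries and harmonic frequencies. No vibration is ever at rest; what all of them keep at absolute zero is the zero-point energy, and its change enters the barrier. With zero-point energy the barrier of this step reads 10.0 kcal/mol, in electronic energy 11.4 kcal/mol: they differ by the correction, -1.4 kcal/mol. The class is counted over 356 steps: their median correction is -1.7 kcal/mol, and four in five of them fall between -1.9 kcal/mol and -1.5 kcal/mol; the step told here lies over that range. An estimate for a further step of the class: its electronic barrier with 1.7 kcal/mol taken off, give or take 0.2 kcal/mol; at least four counted steps in five bear that out. 11.4 kcal/mol less 1.7 kcal/mol leaves 9.7 kcal/mol; computed: 10.0 kcal/mol; the gap, 0.3 kcal/mol, lies outside the margin.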